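`[NH:6]=[CH2:5].CN(C)[NH:4][CH3:9]`

Which bonds have to be made and broken among N4, C5, N6 and C9 in `[NH:6]=[CH2:5].CN(C)[NH:4][CH3:9]>>CN(C)[NH:4][CH2:5][NH:6][CH3:9]`? The bonds that change in this step: two carbon-nitrogen bonds form, a carbon-nitrogen bond breaks and a carbon-nitrogen double bond becomes a single bond; the members of its class, steps that start from two molecules, drawn from a public data set and recomputed here, share this pattern. In the steps of one class the same bonds change and the same ones share an atom; the members have at most 10 non-hydrogen atoms.

Now put your labels on those changes. What are the two molecules? One is an imine: C5 is a methylene carbon bearing two hydrogens, and N6 bears one hydrogen and the double bond to C5. The other is a hydrazine: N4 bears one hydrogen, the methyl group C9 and a neighbouring nitrogen with two methyl groups of its own. You will find no formal charge on any atom of either molecule.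

What happens at the imine carbon? C5-N4 forms, and C5-N6 drops to a single bond. And at the methyl group? C9-N4 breaks and C9-N6 forms, and C9 ends up on the imine nitrogen. At the saddle point the reacting atoms N4, C5, N6 and C9 form a ring of four atoms.

What is new in the product? C5, with its two hydrogens, now links N4 and N6; N4 bears a hydrogen beside the dimethylamino nitrogen, and N6 bears a hydrogen and the methyl group C9.

Both barriers count from the separated molecules, at B3LYP-D3(BJ)/def2-SVP in the gas phase, with geometries and harmonic frequencies of that level; in this class two molecules meet at the saddle point. No vibration is ever at rest; what all of them keep at absolute zero is the zero-point energy, and its change enters the barrier. With zero-point energy the barrier of this step reads 68.4 kcal/mol, in electronic energy 67.7 kcal/mol: they differ by the correction, +0.7 kcal/mol. Over 102 counted steps of the class: a median correction of +1.2 kcal/mol, +0.1 kcal/mol to +1.9 kcal/mol for four in five; this step's correction lies inside that range. With 1.2 kcal/mol added, the electronic barrier met the barrier with zero-point energy within 1.1 kcal/mol in at least four of five counted steps; the same serves for a further step of the class. The rule's answer for this step is 68.9 kcal/mol, the calculated barrier 68.4 kcal/mol; they part by 0.5 kcal/mol: inside the margin.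

How often such an estimate holds was counted on some computed cases of the class; for further cases it may hold less often.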